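How high is the barrier for `CC[N-:2]/[N+:5](C)=[N:7]/C.CO[CH:8]=[CH2:6]>>CC[N:2]1[N:5](C)[N:7](C)[CH2:6][C@@H:8]1OC`, and what does its transition state look like?

Let us take it slowly and start from the drawing. On first seeing these structures, the forecaster thought of a three-nitrogen dipole closing a five-membered ring across a carbon-carbon double bond. As drawn, from left to right, this step is a 1,3-dipolar cycloaddition of an azimine to an alkene. Partner A is `CC[N-:2]/[N+:5](C)=[N:7]/C`, which bears N2, N5 and N7, and partner B is `[CH2:6]=[CH:8]OC`, which bears C6 and C8.

Here is what anyone can read off the structures. In partner A, N2 carries the formal negative charge and the ethyl group. N5 carries the formal positive charge and a methyl group, and it is doubly bonded to N7, which bears a methyl group as well. In partner B, C6 is the methylene end and C8 bears the methoxy group. N7-C6 and N2-C8 are the two new bonds, and the product has a ring of five atoms: N2, N5, N7, C6 and C8. C6-C8 drops to a single bond, and N7-N5 drops to a single bond.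

Now follow the forecaster's reasoning. The forecaster reasoned that the methoxy group would push electron density onto C6. C8 was thought to tolerate developing positive character. It reasoned that N7 would be the electrophilic end of the dipole and that N2 would be the nucleophilic end, which is probably mistaken, as resonance makes these end nitrogens nearly alike. The forecaster concluded that pairing C6 with N7 and N2 with C8 would be a matched arrangement. That match should give a strongly uneven saddle point, with N7-C6 well advanced and N2-C8 trailing. The forecaster judged that one short bond and one long bond would make the transition state central. For the height, it argued that a charge-separated dipole and a well-matched partner should have an easy electronic climb. The free-energy barrier should then come mainly from the entropy cost of bringing two molecules together.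

Now we can turn to the calculation. Start at the saddle point, where the reacting atoms form a ring of five atoms in the endo arrangement. The optimised structure has N7-C6 measuring 2.09 Å at the transition state. The forecast of 2.10 Å for N7-C6 is 0.01 Å longer than the calculated value and counts as a hit. On the side of the methoxy-bearing carbon, the same structure has N2-C8 measuring 2.15 Å. The forecast of 2.45 Å for N2-C8 is 0.30 Å longer than the calculated value. Closing the ring brings N7-C6 measuring 1.46 Å at the product end of the path and N2-C8 measuring 1.47 Å.

Lengths are one measure, and bond orders are another. The charges are IAO charges and the bond orders are of Wiberg's kind, in the IAO basis, at B3LYP-D3(BJ)/def2-SVP. The two forming bonds carry N7-C6 with a bond order of 0.42 at the transition state and N2-C8 with a bond order of 0.37. The nitrogen chain shows N7-N5 with a bond order of 1.27 and N2-N5 with a bond order of 1.24. Between the alkene carbons stands C6-C8 with a bond order of 1.44. Next, ask how far the new bonds have come. N7-C6 stands at 42% of its change in bond order, and N2-C8 stands at 38% of its change in bond order. On average the two forming bonds stand at 40% of their change in bond order. N7-C6 and N2-C8 are about equally far along at the transition state. The saddle point is thus more even than the forecaster expected. Along the path the bonds change in one stage. The blind forecast that the transition state would be central holds: the saddle point is central.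

That brings us to the energies. Unless something else is named, an energy here is a free energy (harmonic, 1 atm) at ωB97M-V/def2-TZVP on geometries from B3LYP-D3(BJ)/def2-SVP in the gas phase and a barrier is counted from the separated molecules. Which orbital pair lies closer? The gap from the HOMO of partner B to the LUMO of partner A at B3LYP-D3(BJ)/def2-SVP, 5.5 eV, is smaller than the gap from the HOMO of partner A to the LUMO of partner B at B3LYP-D3(BJ)/def2-SVP, 6.3 eV. Across the whole step, the calculation gives a reaction energy of -19.6 kcal/mol at ωB97M-V/def2-TZVP//B3LYP-D3(BJ)/def2-SVP in the gas phase, in free energy (harmonic, 1 atm), between the separate, relaxed molecules of the two sides. Bending partner A costs 20.2 kcal/mol of electronic energy to distort partner A into its transition-state shape at B3LYP-D3(BJ)/def2-SVP in the gas phase. Partner B needs 12.5 kcal/mol of electronic energy to distort partner B into its transition-state shape at B3LYP-D3(BJ)/def2-SVP in the gas phase. Once bent, the two meet with an electronic interaction energy of -18.3 kcal/mol between the two distorted partners at the transition state at B3LYP-D3(BJ)/def2-SVP in the gas phase. The 20.2 kcal/mol of electronic energy to distort partner A, the 12.5 kcal/mol of electronic energy to distort partner B and the electronic interaction energy of -18.3 kcal/mol between them add up to the barrier of 14.4 kcal/mol in electronic energy above the separated molecules at B3LYP-D3(BJ)/def2-SVP in the gas phase.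

Finally, the height you asked about: the step faces a barrier of 34.5 kcal/mol at ωB97M-V/def2-TZVP//B3LYP-D3(BJ)/def2-SVP in the gas phase, in free energy (harmonic, 1 atm), above the separated molecules. The blind forecast of 20.0 kcal/mol for the barrier in free energy (harmonic, 1 atm) above the separated molecules at ωB97M-V/def2-TZVP//B3LYP-D3(BJ)/def2-SVP in the gas phase lies 14.5 kcal/mol under the calculated value.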